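I start with what is drawn. I take the bromo member and look at `Br[c:7]1o[cH:3][cH:1][cH:6]1`. This is a ring of five atoms. Bromine sits on C7. C7 is bonded to the ring oxygen and to C6. On the other side of that oxygen stands C3, which carries hydrogen. The second molecule is `C1COC([CH:2]=[O:5])O1`. C2 holds the aldehyde oxygen O5 and the dioxolane ring.

Now I write the whole step: `Br[c:7]1o[cH:3][cH:1][cH:6]1.C1COC([CH:2]=[O:5])O1>>Br[C@:7]12O[C@H:3]([CH:1]=[CH:6]1)[C@H:2](C1OCCO1)[O:5]2`. Two bonds form, C3-C2 and C7-O5. C2-O5 drops to a single bond. C3-C1 and C6-C7 each drop to a single bond, and C1-C6 rises to a double bond. In each member the reacting atoms form a ring of six atoms at the transition state.

Next I line up the other three: `CO[c:7]1[cH:6][cH:1][cH:3]o1`, `CS[c:7]1[cH:6][cH:1][cH:3]o1` and `Cl[c:7]1[cH:6][cH:1][cH:3]o1`. The one thing that changes is the group on C7. That group sits directly on a reacting atom. I sort the members into two pairs. Bromo and chloro put a halogen on C7. Methoxy and methylthio put oxygen and sulfur there, each with a methyl group behind it.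

What was the forecast from these drawings? The forecaster reasoned that positive charge would build at C7 as the reaction went on. It argued that the group on C7 would decide how well that charge was stabilized. The forecaster expected the lowest barrier from methoxy because its oxygen lone pair would reach the developing cation directly. Methylthio should come second because its sulfur lone pair would stabilize that cation less effectively. The forecaster thought that both halogens would be net withdrawing and would destabilize the cationic character at C7. It argued that bromine would pay the smaller inductive penalty and, mistakenly, that bromine would donate a little better than chlorine, which is usually the better lone-pair donor of the two. The forecaster judged that chloro would have the highest barrier, with bromo below it.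

Time for energies. The setting, unless another is named: electronic energy, ωB97M-V/def2-TZVP//B3LYP-D3(BJ)/def2-SVP, the gas phase, with a barrier measured from the separated molecules.

On the sequence of barriers: the blind forecast that the barriers would rise in the order the methoxy member, the methylthio member, the bromo member and the chloro member holds as far as the calculation tells them apart: in rising order of the barrier in electronic energy above the separated molecules at ωB97M-V/def2-TZVP//B3LYP-D3(BJ)/def2-SVP in the gas phase: the methoxy member, 8.4 kcal/mol; the methylthio member, 13.9 kcal/mol; the chloro member, 17.6 kcal/mol, and the bromo member, 18.3 kcal/mol, about the same. The series spans a range of 9.9 kcal/mol between the lowest and the highest value of the barrier in electronic energy above the separated molecules at ωB97M-V/def2-TZVP//B3LYP-D3(BJ)/def2-SVP in the gas phase in the series.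

Now the reaction energies, one member at a time. I start from a reaction energy for the bromo member of -4.0 kcal/mol in electronic energy between the separate, relaxed molecules of the two sides at ωB97M-V/def2-TZVP//B3LYP-D3(BJ)/def2-SVP in the gas phase. Next comes a reaction energy for the methoxy member of -10.0 kcal/mol in electronic energy between the separate, relaxed molecules of the two sides at ωB97M-V/def2-TZVP//B3LYP-D3(BJ)/def2-SVP in the gas phase. Beside it I set a reaction energy for the methylthio member of -3.4 kcal/mol in electronic energy between the separate, relaxed molecules of the two sides at ωB97M-V/def2-TZVP//B3LYP-D3(BJ)/def2-SVP in the gas phase. I also note a reaction energy for the chloro member of -4.7 kcal/mol in electronic energy between the separate, relaxed molecules of the two sides at ωB97M-V/def2-TZVP//B3LYP-D3(BJ)/def2-SVP in the gas phase.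

I want to look at bonds and charges now, so I fix my terms. The bond orders are of Wiberg's kind, in the IAO basis and the charges are IAO charges, at B3LYP-D3(BJ)/def2-SVP.

How long is the new carbon-carbon bond at the saddle point? In the optimised structures, in rising order of the length of C3-C2 at the transition state: the methylthio member, 1.71 Å; the methoxy member, 1.78 Å, and the bromo member, 1.79 Å, and the chloro member, 1.80 Å, about the same. Where does each saddle point stand on the path? The transition state is central in all four members. And how far have the new bonds come? The two forming bonds have made 50% of their change in bond order on average at the transition state of the bromo member, and the two forming bonds have made 45% of their change in bond order on average at the transition state of the methoxy member. Next, the two forming bonds have made 55% of their change in bond order on average at the transition state of the methylthio member, and the two forming bonds have made 50% of their change in bond order on average at the transition state of the chloro member.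

How evenly do the two new bonds change? I note a synchronicity of 0.66 at the transition state of the bromo member and a synchronicity of 0.51 at the transition state of the methoxy member. The other two have a synchronicity of 0.61 at the transition state of the methylthio member and a synchronicity of 0.66 at the transition state of the chloro member.

Now the charges, starting at the atom that carries the varied group. Computed, in rising order of the charge on C7 at the transition state: the methylthio member, 0.18 e; the bromo member, 0.21 e; the chloro member, 0.26 e; the methoxy member, 0.48 e. Does the charge on C7 go along with the barrier?

Among the four members, in three of the five pairs that differ in both, the lower barrier in electronic energy above the separated molecules at ωB97M-V/def2-TZVP//B3LYP-D3(BJ)/def2-SVP in the gas phase goes with the more positive charge on C7 at the transition state, in the other two with the less positive: the two do not go one way together.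

Now O5, the aldehyde oxygen of the second molecule. I set a charge of -0.53 e on O5 at the transition state of the bromo member beside a charge of -0.59 e on O5 at the transition state of the methoxy member. Then I set a charge of -0.57 e on O5 at the transition state of the methylthio member beside a charge of -0.53 e on O5 at the transition state of the chloro member. Does the charge on O5 go along with the barrier?

Among the four members, in every pair that differs in both, the lower barrier in electronic energy above the separated molecules at ωB97M-V/def2-TZVP//B3LYP-D3(BJ)/def2-SVP in the gas phase goes with the more negative charge on O5 at the transition state; in one further pair the barrier differs though that charge does not.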